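The one bond to make in `COc1ccc([C:7]#[N+:8][CH-:2][C:1](C2CC2)=[O:6])cc1>>COc1ccc(-[c:7]2[n:8][cH:2][c:1](C3CC3)[o:6]2)cc1` is C7-O6, and as drawn no bond has to break outright. Look at the left side: the carbonyl oxygen O6 hangs on C1, which carries the cyclopropyl group, and C1 is tied through C2 to N8. N8 is drawn triple to C7, the carbon that bears the methoxyphenyl group. N8 carries a formal plus charge and C2 a formal minus charge, and the right side shows no formal charges at all. Join O6 to C7 and a ring closes. On the right, C2-C1 gains double-bond character and C1-O6 drops to a single bond, and C7-N8, drawn triple on the left, stands as a ring bond. As drawn, from left to right, this step is a ring closure of a C-acyl nitrile ylide to an oxazole.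

How much of a hill lies between the two sides? And when somebody hands me that hill as one number, which kind of energy is meant, which level of theory, which surroundings, and how far does the figure move between them?

For a starting point, the level is ωB97M-V/def2-TZVP//B3LYP-D3(BJ)/def2-SVP in the gas phase, the energies are given in electronic energy and a barrier is counted from the reactant at its lowest located minimum, unless something else is named. With that, the step has a 0.9 kcal/mol barrier in electronic energy above the reactant at its lowest located minimum at ωB97M-V/def2-TZVP//B3LYP-D3(BJ)/def2-SVP in the gas phase.

Now I walk that one saddle point through the kinds of energy, beginning from the bare electronic figure. With zero-point energy in, the step shows a 0.8 kcal/mol barrier in electronic energy with zero-point energy above the reactant at its lowest located minimum at ωB97M-V/def2-TZVP//B3LYP-D3(BJ)/def2-SVP in the gas phase. As an enthalpy, the same saddle point stands at a 0.2 kcal/mol barrier in enthalpy above the reactant at its lowest located minimum at ωB97M-V/def2-TZVP//B3LYP-D3(BJ)/def2-SVP in the gas phase. As a free energy, the calculation puts it at a 1.8 kcal/mol barrier in free energy (harmonic, 1 atm) above the reactant at its lowest located minimum at ωB97M-V/def2-TZVP//B3LYP-D3(BJ)/def2-SVP in the gas phase. With the low modes treated another way, the free energy stands at a 1.5 kcal/mol barrier in free energy (low modes after Grimme, 1 atm) above the reactant at its lowest located minimum at ωB97M-V/def2-TZVP//B3LYP-D3(BJ)/def2-SVP in the gas phase. The standard state says at which concentration or pressure of each species a free energy is quoted, and for dissolved species that is a fixed concentration per litre and no gas pressure. On the molar standard state the step has a 1.8 kcal/mol barrier in free energy (harmonic, 1 M) above the reactant at its lowest located minimum at ωB97M-V/def2-TZVP//B3LYP-D3(BJ)/def2-SVP in the gas phase and a 1.5 kcal/mol barrier in free energy (low modes after Grimme, 1 M) above the reactant at its lowest located minimum at ωB97M-V/def2-TZVP//B3LYP-D3(BJ)/def2-SVP in the gas phase.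

Next I keep the structures and change only the method used to price them. On the geometries optimised at B3LYP-D3(BJ)/def2-SVP, the saddle point's and those of the minima on both sides, the barrier in electronic energy above the reactant at its lowest located minimum in the gas phase comes to 1.3 kcal/mol at B3LYP-D3(BJ)/def2-SVP, 2.5 kcal/mol at M06-2X/def2-TZVP, 1.5 kcal/mol at PBE0-D3(BJ)/def2-SVP, 1.9 kcal/mol at ωB97X-D/def2-TZVP and 0.9 kcal/mol at ωB97M-V/def2-TZVP. Going through them singly, set against B3LYP-D3(BJ)/def2-SVP, PBE0-D3(BJ)/def2-SVP//B3LYP-D3(BJ)/def2-SVP moves the barrier, counted from the reactant at its lowest located minimum, by 0.2 kcal/mol: the two values count as about the same; both barriers are in electronic energy in the gas phase. Next, set against B3LYP-D3(BJ)/def2-SVP, ωB97X-D/def2-TZVP//B3LYP-D3(BJ)/def2-SVP moves the barrier, counted from the reactant at its lowest located minimum, by 0.6 kcal/mol: the two values count as about the same; both barriers are in electronic energy in the gas phase. Then set against B3LYP-D3(BJ)/def2-SVP, M06-2X/def2-TZVP//B3LYP-D3(BJ)/def2-SVP raises the barrier, counted from the reactant at its lowest located minimum, by 1.2 kcal/mol; both barriers are in electronic energy in the gas phase.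

Last comes the solvent, brought in as a continuum around the molecule. The barrier, counted from the reactant at its lowest located minimum, moves by 0.9 kcal/mol on the way from the gas phase into a conductor-like polarizable continuum model of toluene, at B3LYP-D3(BJ)/def2-SVP, in electronic energy: the two values count as about the same, and the barrier, counted from the reactant at its lowest located minimum, rises by 1.1 kcal/mol on the way from the gas phase into the SMD (solvation model based on density) continuum model of toluene, at B3LYP-D3(BJ)/def2-SVP, in electronic energy. Then a second solvent gets the same two models. The barrier, counted from the reactant at its lowest located minimum, rises by 1.6 kcal/mol on the way from the gas phase into a conductor-like polarizable continuum model of acetonitrile, at B3LYP-D3(BJ)/def2-SVP, in electronic energy, and the barrier, counted from the reactant at its lowest located minimum, rises by 1.5 kcal/mol on the way from the gas phase into the SMD (solvation model based on density) continuum model of acetonitrile, at B3LYP-D3(BJ)/def2-SVP, in electronic energy.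

That leaves where the step ends up, at the neutral ring on the right. The step has a -46.6 kcal/mol reaction energy in electronic energy between the minima at the two ends of the path at ωB97M-V/def2-TZVP//B3LYP-D3(BJ)/def2-SVP in the gas phase. The path shows a -38.6 kcal/mol reaction energy in electronic energy between the minima at the two ends of the path at B3LYP-D3(BJ)/def2-SVP in the gas phase.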